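Which bonds change in the step `O[CH2:9][CH2:5][OH:3].[H]/[N:2]=[CH:6]\NO>>ON[CH:6]([NH2:2])[CH2:9]O.[O:3]=[CH2:5]`, and what barrier does it have?

The ring of reacting atoms at the saddle point has six members: C9, C6, N2, H3, O3 and C5. A carbon-carbon bond forms, a hydrogen-nitrogen bond forms, a carbon-carbon bond breaks, a hydrogen-oxygen bond breaks, a carbon-oxygen single bond becomes a double bond and a carbon-nitrogen double bond becomes a single bond: this pattern the step shares with the other members of its class, steps that start from two molecules, all from a public data set, all recomputed at one level. The class takes in which changing bonds share an atom and leaves out all else in a structure; in size the members go up to 10 non-hydrogen atoms.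

One molecule, `O[CH2:9][CH2:5][OH:3]`, is ethylene glycol: two methylene carbons, C9 and C5, are joined by a single bond, and each bears one hydroxyl group. The hydroxyl group on C5 consists of O3 and H3, while the one on C9 carries no label. The other molecule, `[H]/[N:2]=[CH:6]\NO`, is an amidine. Its carbon, C6, bears one hydrogen, a double bond to N2 and a single bond to an unlabelled nitrogen, and that nitrogen bears one hydrogen and a hydroxyl group. N2 bears one hydrogen.

Between these two molecules, C9-C6 forms and H3-N2 forms. C9-C5 breaks and O3-H3 breaks. C5-O3 rises to a double bond, and C6-N2 drops to a single bond. In the product `ON[CH:6]([NH2:2])[CH2:9]O`, the new bond joins C6 to C9, C6 now bears two nitrogens, and N2 is an amino nitrogen with two hydrogens. C5 and O3 leave as formaldehyde, `[O:3]=[CH2:5]`.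

The two barriers are taken from the separated molecules; one level serves throughout, B3LYP-D3(BJ)/def2-SVP, for geometries and harmonic frequencies too; free energies are for ideal gases at 1 atm each, 298.15 K; in this class two molecules meet at the saddle point. Three terms lead from the electronic barrier to the free energy of activation: zero-point energy, thermal enthalpy, and minus the temperature times the entropy, each as a change. In free energy the barrier of this step reads 61.2 kcal/mol, in electronic energy 50.0 kcal/mol: they differ by the correction, +11.2 kcal/mol. +12.4 kcal/mol is the entropy term by itself: where two molecules moved and turned freely, one unit does so at the saddle point, and the rest has become vibration. Among 129 steps of this class the correction runs from +9.9 kcal/mol to +12.4 kcal/mol in four cases of five, with +11.1 kcal/mol as its median; the step told here lies inside that range. Adding 11.1 kcal/mol to the electronic barrier of each of these steps gave the one in free energy to within 1.3 kcal/mol in at least four cases in five: the margin to keep. Tried on this step: 50.0 kcal/mol and 11.1 kcal/mol add up to 61.1 kcal/mol; the calculation gives 61.2 kcal/mol: 0.1 kcal/mol off, inside the margin. B3LYP-D3(BJ)/def2-SVP puts this step's electronic barrier too low: on the same geometries ωB97M-V/def2-TZVP gives 62.6 kcal/mol.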